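Reacting atoms as drawn, in `C[C:8](/[CH:3]=[C:4](/C1CCC1)[CH:9]=[CH2:1])=[C:6]=O>>C[C:8]1=[CH:3][C:4](C2CCC2)=[CH:9][CH2:1][C:6]1=O`: C8 carries a methyl group and is double-bonded to C6, which holds the oxygen; C4 carries a cyclobutyl group; C3 and C9 each carry one hydrogen; C1 is a methylene end.

The step drawn here, read from left to right, is a six-electron ring closure of a dienylketene to a cyclohexa-2,4-dienone.

On the left stands an open chain: the ketene unit at C6 and C8, then the double bond between C3 and C4, then the vinyl end made of C9 and C1. On the right stands a six-membered ring of C1, C6, C8, C3, C4 and C9, a cyclic ketone with its carbonyl carbon at C6. One bond is new: C6-C1 closes the ring, joining the central ketene carbon to the methylene end. No atom leaves the molecule and no link between atoms is lost outright. C6-C8 drops to a single bond, C3-C4 drops to a single bond, and C9-C1 drops to a single bond. C8-C3 rises to a double bond, and C4-C9 rises to a double bond. C6 has no hydrogen on either side, and on the right its three neighbours are C1, C8 and the oxygen.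

The two levels differ in how the energy is computed, not in the structures: the geometries are those of B3LYP-D3(BJ)/def2-SVP; the comparison is of electronic energies in the gas phase; by reaction energy is meant the difference between the reactant and the product, each at its lowest located minimum. For this step the calculation gives a reaction energy of -31.9 kcal/mol at B3LYP-D3(BJ)/def2-SVP and of -28.7 kcal/mol at B3LYP-D3(BJ)/def2-TZVP; that is a shift of +3.2 kcal/mol. Within the class, over 127 counted steps, the median shift is +3.3 kcal/mol, with eight of ten between +2.5 kcal/mol and +4.2 kcal/mol; among those counted, this step lies inside that span. As to a further step of the class, the estimate of the reaction energy at B3LYP-D3(BJ)/def2-TZVP is the value at B3LYP-D3(BJ)/def2-SVP plus 3.3 kcal/mol, give or take 0.9 kcal/mol (how far that span reaches from its median); that margin is on the change of level alone. Worked on this step, -31.9 kcal/mol plus 3.3 kcal/mol makes -28.6 kcal/mol, where B3LYP-D3(BJ)/def2-TZVP gives -28.7 kcal/mol; the two values lie 0.1 kcal/mol apart, inside the margin.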